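I start with the ring of five reacting atoms at the saddle point, and this is the step that holds it: `C1C[N+:6]([O-:9])=[CH:8]C1.CN(C)[C:2]#[N:7]>>CN(C)[C:2]1=[N:7][C@@H:8]2CCC[N:6]2[O:9]1`. I place the atoms. O9, N6 and C8 come from `[O-:9][N+:6]1=[CH:8]CCC1`. C2 and N7 come from `CN(C)[C:2]#[N:7]`. On the left, N6 bears the positive formal charge and O9 the negative one, and N6 is double-bonded to C8. In the partner, C2 is triple-bonded to N7 and carries the dimethylamino group. Now I read the right side. Two bonds form: C8-N7 and O9-C2. C8-N6 drops to a single bond. N7-C2 drops to a double bond. Both formal charges are gone in the product.

The step drawn here, read from left to right, is a 1,3-dipolar cycloaddition of a nitrone to a nitrile.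

Now the energies. The saddle point and the minima on both sides were optimised at B3LYP-D3(BJ)/def2-SVP, in gas phase. Every other level is a single point on those geometries. Two questions are open. How high is the saddle point at each level? And how far does each single point stand from the geometry's own level?

I fix the convention: barriers are counted from the separated molecules; unless something else is named they are given in electronic energy, in the gas phase, at B3LYP-D3(BJ)/def2-SVP. I take the geometry's own level to begin with. The calculation gives a barrier of 4.0 kcal/mol in electronic energy above the separated molecules at B3LYP-D3(BJ)/def2-SVP in the gas phase. The next single point swaps the basis set. It yields a barrier of 4.4 kcal/mol in electronic energy above the separated molecules at B3LYP-D3(BJ)/6-31G(d)//B3LYP-D3(BJ)/def2-SVP in the gas phase. The last single point swaps the functional and the basis set both. Here I get a barrier of 8.9 kcal/mol in electronic energy above the separated molecules at M06-2X/def2-TZVP//B3LYP-D3(BJ)/def2-SVP in the gas phase.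

Now the reaction energies. Where does the product side lie? The geometry's own level has a -35.4 kcal/mol reaction energy in electronic energy between the separate, relaxed molecules of the two sides at B3LYP-D3(BJ)/def2-SVP in the gas phase. With the swapped basis set I read a -35.3 kcal/mol reaction energy in electronic energy between the separate, relaxed molecules of the two sides at B3LYP-D3(BJ)/6-31G(d)//B3LYP-D3(BJ)/def2-SVP in the gas phase. The last single point brings a -35.2 kcal/mol reaction energy in electronic energy between the separate, relaxed molecules of the two sides at M06-2X/def2-TZVP//B3LYP-D3(BJ)/def2-SVP in the gas phase.

Back to the barrier, and to the second question. I take the levels in the same order, the swapped basis set to begin with. Set against B3LYP-D3(BJ)/def2-SVP, B3LYP-D3(BJ)/6-31G(d)//B3LYP-D3(BJ)/def2-SVP moves the barrier, counted from the separated molecules, by 0.4 kcal/mol, which counts as about the same, both in electronic energy in the gas phase. I turn to the last single point. Set against B3LYP-D3(BJ)/def2-SVP, M06-2X/def2-TZVP//B3LYP-D3(BJ)/def2-SVP raises the barrier, counted from the separated molecules, by 4.9 kcal/mol, both in electronic energy in the gas phase.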